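Student: If I read a barrier for the step `C[C:5](=O)[NH2:4].[O:7]=[NH:3]>>C[C:5](=O)[O:7][NH:3][NH2:4]`, how far does the number depend on the level named beside it?

Tutor: Start with the bonds. N3-N4 forms and C5-O7 forms, while C5-N4 breaks. In the drawn structures N3-O7 drops to a single bond. Read that off the molecules themselves. In the amide `C[C:5]([NH2:4])=O` the amino nitrogen N4 is attached to the carbonyl carbon C5. In `[NH:3]=[O:7]` the nitrogen N3 is doubly bonded to the oxygen O7. In the product `C[C:5](=O)[O:7][NH:3][NH2:4]` these four atoms stand in a chain: C5 holds O7, O7 holds N3, and N3 holds N4. The second molecule has therefore been inserted between the carbonyl carbon and the amino group. At the saddle point the reacting atoms N3, N4, C5 and O7 form a ring of four atoms.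

Now to your question, which splits in two. How high is the climb to that saddle point? And what does each of the other levels give for the same step? To speak of energies we need a convention: the level is B3LYP-D3(BJ)/def2-SVP in the gas phase and the energies are given in electronic energy, unless something else is named; a barrier is counted from the separated molecules. The saddle point and the minima on both sides were optimised there, and every other level is a single point on those geometries.

For the geometry's own level the calculation finds a barrier of 41.1 kcal/mol in electronic energy above the separated molecules at B3LYP-D3(BJ)/def2-SVP in the gas phase. Next stands a barrier of 44.7 kcal/mol in electronic energy above the separated molecules at B3LYP/def2-SVP//B3LYP-D3(BJ)/def2-SVP in the gas phase. Turning to another name, we have a barrier of 44.1 kcal/mol in electronic energy above the separated molecules at M06-2X/def2-TZVP//B3LYP-D3(BJ)/def2-SVP in the gas phase. The remaining entry is a barrier of 43.5 kcal/mol in electronic energy above the separated molecules at ωB97M-V/def2-TZVP//B3LYP-D3(BJ)/def2-SVP in the gas phase.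

What you asked about is the set of shifts against the geometry's own level, taken in the same order. To begin, going from B3LYP-D3(BJ)/def2-SVP to B3LYP/def2-SVP//B3LYP-D3(BJ)/def2-SVP, in electronic energy in the gas phase, raises the barrier, counted from the separated molecules, by 3.6 kcal/mol. Then, going from B3LYP-D3(BJ)/def2-SVP to M06-2X/def2-TZVP//B3LYP-D3(BJ)/def2-SVP, in electronic energy in the gas phase, raises the barrier, counted from the separated molecules, by 3.0 kcal/mol. Finally, going from B3LYP-D3(BJ)/def2-SVP to ωB97M-V/def2-TZVP//B3LYP-D3(BJ)/def2-SVP, in electronic energy in the gas phase, raises the barrier, counted from the separated molecules, by 2.4 kcal/mol.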